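`OCCC1C[O:1][CH2:8]1`

The bonds to be made and broken are those among the named atoms H8a, H8b and C8, with the bond from C8 to O1 changing its order, in the reaction as drawn: `OCCC1C[O:1][CH2:8]1>>[H][H].OCC[C@@H]1C[O+:1]=[C-:8]1`. The steps of one class all share one pattern of changing bonds between the same elements; in this step a hydrogen-hydrogen bond forms, two carbon-hydrogen bonds break and a carbon-oxygen single bond becomes a double bond; the members are steps that start from one molecule, taken from two public data sets and computed anew. For the class it counts which bonds change and which of them share an atom, nothing else in the molecule; no member has more than 8 non-hydrogen atoms.

The reactant is an oxetane, a saturated four-membered ring of one oxygen and three carbons, with a hydroxyethyl chain on the ring carbon that is not bonded to O1. C8 is one of the two ring methylene carbons: it is bonded to O1 and to the carbon bearing the chain, and it carries the two hydrogens H8a and H8b. O1 carries no hydrogen, and its second ring bond goes to the other methylene carbon. C8-H8a and C8-H8b break, and H8a-H8b forms, giving a molecule of dihydrogen as the second product. C8-O1 rises to a double bond. What is new in the ring product is that double bond within the four-membered ring, with C8 now bearing no hydrogen and a formal negative charge, and O1 bearing a formal positive charge. At the saddle point three of the four named atoms form a ring, and the other lies outside it.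

Measured from the minimum at the reactant end of the path, the two barriers share one level, B3LYP-D3(BJ)/def2-SVP in the gas phase, which also gave geometries and harmonic frequencies; in this class one molecule passes through the saddle point. Zero-point energy is what a molecule's vibrations keep at absolute zero; a barrier takes in its change from starting point to saddle point. In electronic energy the barrier is 85.6 kcal/mol, with zero-point energy 79.0 kcal/mol: this step's correction comes to -6.6 kcal/mol. Among 64 steps of this class the correction runs from -7.0 kcal/mol to -6.3 kcal/mol in four cases of five, with -6.6 kcal/mol as its median; the step told here lies inside that range. A margin of 0.4 kcal/mol around the electronic barrier less 6.6 kcal/mol took in at least four in five of these steps: keep it for a further step. Checked on this step itself: 79.0 kcal/mol from the rule, 79.0 kcal/mol from the calculation, a distance of 0.0 kcal/mol, inside the margin.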